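What does this step do to its atoms, and what margin do I keep on the barrier of a further step of its class? Start with the groups in the drawing, `Fc1c(F)c(F)c([CH2:5]/[CH:1]=[CH:2]\[CH:4]=[CH2:6])c(F)c1F>>Fc1c(F)c(F)c(/[CH:5]=[CH:1]\[CH:2]=[CH:4]/[CH3:6])c(F)c1F`. C5 is a methylene carbon: it bears the pentafluorophenyl ring, two hydrogens, one of them named H5, and the chain atom C1. The ring has six carbons, five of which carry fluorine, and its sixth carbon is the one joined to C5. C1 and C2 each bear one hydrogen and share a double bond, drawn cis, with C5 and C4 on the same side of it. C2 is joined to C4 by a single bond. C4 bears one hydrogen and shares a double bond with C6, a terminal methylene carbon. The step drawn here, read from left to right, is a [1,5]-sigmatropic hydrogen shift. The five chain carbons run C5, C1, C2, C4, C6, and H5 changes partners between the two ends of that chain: the H5-C5 bond breaks and the H5-C6 bond forms. C5-C1 rises to a double bond and C2-C4 rises to a double bond, each drawn cis in the product, while C1-C2 drops to a single bond and C4-C6 drops to a single bond. In the product, C5 is a vinylic carbon bearing the ring and one hydrogen, and C6 is a methyl carbon that holds the former H5. One level throughout, B3LYP-D3(BJ)/def2-SVP, gas phase, geometries and harmonic frequencies included; in this class one molecule passes through the saddle point; each barrier is taken from the reactant at its lowest located minimum. Zero-point energy is what a molecule's vibrations keep at absolute zero; a barrier takes in its change from starting point to saddle point. A correction of -3.3 kcal/mol leads from this step's barrier of 36.2 kcal/mol in electronic energy to 32.9 kcal/mol with zero-point energy. In the 646 steps counted for this class the median correction is -3.1 kcal/mol, four in five from -3.6 kcal/mol to -2.5 kcal/mol; this step's correction lies inside that range. Taking 3.1 kcal/mol off the electronic barrier of each of these steps gave the one with zero-point energy to within 0.6 kcal/mol in at least four cases in five: the margin to keep. What the median correction gives here, 33.1 kcal/mol, misses the computed 32.9 kcal/mol by 0.2 kcal/mol: inside the margin.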